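Bonds to make and break in `CC[S:9]([CH2:5][CH3:8])=[N:3]C(=O)COC(C)=O>>[CH2:8]=[CH2:5].CC[S:9][NH:3]C(=O)COC(C)=O`: H8-N3 forms, H8-C8 breaks, C5-S9 breaks. The step drawn here, read from left to right, is a syn elimination of a sulfilimine over five centres, the nitrogen taking the beta hydrogen, giving an alkene and a sulfenamide. Note to self on the reactant: it is the sulfilimine, and sulfur S9 carries three partners, namely an unlabelled ethyl group, the ethyl group built from C5 and C8, and N3. N3 bears one substituent besides S9, an acyl group: its carbonyl carbon is joined to a methylene, and the oxygen on that methylene is the alcohol side of an acetate ester. C8 is a methyl carbon as drawn, and H8 is one of its three hydrogens. C5 is the methylene between C8 and S9. H8 passes from C8 to N3. C8-C5 rises to a double bond, and the two-carbon unit comes away as ethene. The other product is the sulfenamide: S9 has its unlabelled ethyl group and a single bond to N3, and N3 holds the former H8 and the acyl group. Every barrier here is an electronic energy at B3LYP-D3(BJ)/def2-SVP; a solvent model enters by single points alone, on the geometries optimised in the gas phase; the zero of every barrier is the reactant at its lowest located minimum. This step's barrier stands at 25.3 kcal/mol in the gas phase and at 29.5 kcal/mol in a conductor-like polarizable continuum model of acetonitrile: the change of medium shifts the barrier by +4.2 kcal/mol. With 95 steps of this class counted, the shifts centre on a median of +3.5 kcal/mol, with eight of ten inside +1.3 kcal/mol to +4.6 kcal/mol; this step is one of the counted; it lies within that span. If a further step of this class is in question, the barrier in the gas phase plus 3.5 kcal/mol serves as the estimate of the one in the conductor-like model of acetonitrile; the margin on that is 2.2 kcal/mol, the farthest that the span runs from its median; what the margin covers is the shift's spread among the counted steps, not a model's error; more than half of the median shift is margin here (2.2 kcal/mol of 3.5 kcal/mol): the direction carries to a further step, the size much less so. For the step at hand, 25.3 kcal/mol plus 3.5 kcal/mol gives 28.8 kcal/mol; the barrier computed in the conductor-like model of acetonitrile is 29.5 kcal/mol, and that leaves 0.7 kcal/mol, inside the margin; the barrier in the gas phase, left as it is, lies 4.2 kcal/mol from the value computed in the conductor-like model of acetonitrile. B3LYP-D3(BJ)/def2-SVP puts this step's gas-phase barrier too low: on the same geometries ωB97M-V/def2-TZVP gives 36.5 kcal/mol.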